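`N/[CH:9]=[C:6](/N)[C@@H:3](O)[CH:7]=O`

Let us start with the bonds: C7-C9 forms and C3-C7 breaks. That is the whole traffic in sigma bonds, and we can read it straight off the board in `N/[CH:9]=[C:6](/N)[C@@H:3](O)[CH:7]=O>>N[C@H:9]([CH:7]=O)/[C:6](N)=[CH:3]\O`. In the reactant `N/[CH:9]=[C:6](/N)[C@@H:3](O)[CH:7]=O` the formyl carbon C7 hangs on C3, the carbon that carries the hydroxyl group. C3 is joined to C6, which bears an amino group, and C6 is doubly bonded to C9, which bears the other amino group. In the product `N/[C:6](=[CH:3]/O)[C@H:9](N)[CH:7]=O` the formyl group stands on C9. The double bond has moved as well: C3-C6 rises to a double bond, and C6-C9 drops to a single bond. So the formyl group walks from one end of a three-carbon unit to the other end, and C3 ends up as an enol carbon.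

At the saddle point the reacting atoms C3, C6, C9 and C7 form a ring of four atoms.

Now we want energies, so we fix our convention once: unless something else is named, an energy here is an electronic energy at B3LYP-D3(BJ)/def2-SVP in the gas phase, and a barrier is counted from the minimum at the reactant end of the path. The saddle point and the two minima beside it were optimised there, and the other levels are single points on those structures.

What do we want to know? How high is the climb for this formyl shift? How does the number change when the dispersion term is taken out of the functional, and how does it change with another functional and another basis set?

For the climb, the calculation gives this answer: with the saddle point and the minima on both sides kept as optimised at B3LYP-D3(BJ)/def2-SVP, the barrier in electronic energy above the minimum at the reactant end of the path in the gas phase comes to 42.3 kcal/mol at B3LYP/def2-SVP, 42.5 kcal/mol at ωB97M-V/def2-TZVP and 41.7 kcal/mol at B3LYP-D3(BJ)/def2-SVP.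

Next we ask where the product lies. The calculation gives a reaction energy of 3.3 kcal/mol in electronic energy between the minima at the two ends of the path at B3LYP/def2-SVP//B3LYP-D3(BJ)/def2-SVP in the gas phase. Then comes a reaction energy of 2.6 kcal/mol in electronic energy between the minima at the two ends of the path at ωB97M-V/def2-TZVP//B3LYP-D3(BJ)/def2-SVP in the gas phase. On the geometry's own footing we find a reaction energy of 2.3 kcal/mol in electronic energy between the minima at the two ends of the path at B3LYP-D3(BJ)/def2-SVP in the gas phase.

Now the shifts in the barrier. For the dispersion term, at B3LYP-D3(BJ)/def2-SVP, in electronic energy, the D3(BJ) dispersion term moves the barrier, counted from the minimum at the reactant end of the path, by 0.6 kcal/mol, which counts as about the same. For the other functional and basis set, going from B3LYP-D3(BJ)/def2-SVP to ωB97M-V/def2-TZVP//B3LYP-D3(BJ)/def2-SVP, in electronic energy in the gas phase, moves the barrier, counted from the minimum at the reactant end of the path, by 0.8 kcal/mol, which counts as about the same.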